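`CC/[N:6]=[CH:9]/[N:3](C)[C:7](C)=O>>CC[N:6](/[CH:9]=[N:3]/C)[C:7](C)=O`

`CC/[N:6]=[C:9](\CC(=O)OC)[N:3](C)[C:7](C)=O>>CC[N:6](/[C:9](CC(=O)OC)=[N:3]/C)[C:7](C)=O`

The two reactions drawn here belong to one class: read from left to right, each is a 1,3-shift of an acyl group between the two nitrogens of an amidine.

The hydrogen member and the (methoxycarbonyl)methyl member share one reacting core. Each starting molecule is an amidine: a central carbon, C9, joined to two nitrogens. N6 carries an ethyl group and is double-bonded to C9. N3 is single-bonded to C9 and carries a methyl group and an acetyl group, whose carbonyl carbon is C7. In both reactions C7-N3 breaks and C7-N6 forms, so the acetyl group passes from one nitrogen to the other. N3-C9 rises to a double bond and C9-N6 drops to a single bond. The one group that differs stands on C9. In the hydrogen member C9 bears a hydrogen atom; in the (methoxycarbonyl)methyl member it bears a methylene carbon that leads on to a methyl ester. C9 keeps both nitrogens as neighbours, and the group on it stands next to N3 and N6, the two atoms at which the bond to C7 breaks and forms. Each product is again an amidine, with the acetyl and ethyl groups on N6, the methyl group on N3, and a double bond between N3 and C9.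

Both kinds of energy are asked on one set of geometries, optimised at B3LYP-D3(BJ)/def2-SVP, with the harmonic frequencies from there; the level and the medium stay the same throughout: B3LYP-D3(BJ)/def2-SVP, in the gas phase; which barrier is the lower is said only for gaps over 1.0 kcal/mol; both members' barriers are counted from the reactant at its lowest located minimum; a free energy here means 298.15 K and an ideal gas at 1 atm for every molecule.

For the hydrogen member the barrier in electronic energy is 40.8 kcal/mol, for the (methoxycarbonyl)methyl member it is 33.0 kcal/mol; the (methoxycarbonyl)methyl member's is the lower by 7.8 kcal/mol.

In free energy, the hydrogen member has a barrier of 39.2 kcal/mol and the (methoxycarbonyl)methyl member one of 31.5 kcal/mol: the two lie 7.7 kcal/mol apart, and the (methoxycarbonyl)methyl member has the lower barrier.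

The change from electronic energy to free energy moves the hydrogen member's barrier by -1.6 kcal/mol and the (methoxycarbonyl)methyl member's by -1.5 kcal/mol; the (methoxycarbonyl)methyl member's barrier less the hydrogen member's makes a gap of -7.8 kcal/mol before the change and of -7.7 kcal/mol after, a move of 0.1 kcal/mol.

For the 71 pairs counted in this class, which 64 reactions make up, the sizes of the moves have these medians: 1.5 kcal/mol for a barrier, 0.6 kcal/mol for a gap; for eight of ten gaps the move is 0.9 kcal/mol or less; where the gap is called in electronic energy, in 50 pairs, the order holds in free energy in 47, turns in none and is too close to call in 3; this pair is among those counted.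

Where a further pair of the class comes in, the gap in free energy is estimated as the gap in electronic energy, plus or minus 0.9 kcal/mol in eight cases of ten; against a gap's 0.6 kcal/mol, a barrier's own median move is 1.5 kcal/mol: twice as much or more; these numbers are on the change of the kind of energy alone, not on how true the harmonic treatment is.

The gap of this pair moves by 0.1 kcal/mol, which lies within the 0.9 kcal/mol of eight in ten; the (methoxycarbonyl)methyl member has the lower barrier in electronic energy and in free energy alike: the order holds.

How often such an estimate holds was counted on some computed cases of the class; for further cases it may hold less often.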